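`COC(=O)[C:2]1=[C:7](c2ncco2)[N:4](C)[C:1](=[O:6])[C:3]1=[O:5]>>COC(=O)[C:2](/[C:7](c1ncco1)=[N:4]/C)=[C:3]=[O:5].[C-:1]#[O+:6]`

`COC(=O)[C:2]1=[C:7](c2ccccc2F)[N:4](C)[C:1](=[O:6])[C:3]1=[O:5]>>COC(=O)[C:2](/[C:7](c1ccccc1F)=[N:4]/C)=[C:3]=[O:5].[C-:1]#[O+:6]`

The pair shown is made of two reactions of a single class: each time, from left to right as drawn, a loss of carbon monoxide from a pyrrole-2,3-dione to an imidoylketene.

One group separates the two structures: the oxazol-2-yl member has an oxazol-2-yl ring on C7, where the 2-fluorophenyl member has a 2-fluorophenyl ring. On the left-hand side of each reaction stands one molecule, a five-membered ring with two neighbouring carbonyl groups. Its ring atoms are C1, C3, C2, C7 and N4; C1 carries O6 and C3 carries O5. On the right-hand side stand two molecules: an open-chain imidoylketene and carbon monoxide.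

The bond changes are the same in both reactions. N4-C1 and C1-C3 are gone, which takes C1 out of the ring, and C1 with O6 stands alone as carbon monoxide. C1-O6, double on the left-hand side, is triple on the right-hand side. N4-C7 rises to a double bond, which gives the imine unit. C3-C2 rises to a double bond, which gives the ketene unit of C2, C3 and O5. C2-C7 drops to a single bond. No new connection appears between atoms that are unbonded on the left-hand side.

The changed group sits on C7 on both sides, so it is attached directly to an atom whose bonds change. C7 itself belongs to neither broken bond; it is next to N4, the atom that held C1.

Two reaction energies within 1.0 kcal/mol of each other are too close to call; otherwise the more negative one is named as the lower; the level B3LYP-D3(BJ)/def2-SVP and electronic energy are common to the four reaction energies; the four numbers rest on the structures optimised in the gas phase; either member's reaction energy is a difference between the separate, relaxed molecules of the two sides: right-hand side less left-hand side.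

Taken in the gas phase, the reaction energy is 38.5 kcal/mol in the oxazol-2-yl member's case and 39.1 kcal/mol in the 2-fluorophenyl member's; neither is named as the lower, since 0.6 kcal/mol is too close to call.

The oxazol-2-yl member has a reaction energy of 43.0 kcal/mol in a conductor-like polarizable continuum model of acetonitrile, the 2-fluorophenyl member one of 44.9 kcal/mol; the difference comes to 1.9 kcal/mol, and the lower value belongs to the oxazol-2-yl member.

Run the 2-fluorophenyl member's reaction forwards and the oxazol-2-yl member's backwards, on paper: the energy of that exchange is the 2-fluorophenyl member's reaction energy less the oxazol-2-yl member's.

The oxazol-2-yl member's reaction energy shifts by +4.5 kcal/mol between the gas phase and the conductor-like model of acetonitrile; the 2-fluorophenyl member's shifts by +5.8 kcal/mol: the difference goes from +0.6 kcal/mol to +1.9 kcal/mol, a change of 1.3 kcal/mol.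

From 139 reactions of this class 202 pairs were formed and counted: by size, reaction energies shift by 4.5 kcal/mol in the median and differences change by 0.7 kcal/mol; eight in ten differences change by no more than 1.6 kcal/mol; a lower member is named in the gas phase in 150 pairs; in the conductor-like model of acetonitrile that member stays lower in 135, gives way in none, and the call is too close in 15; the pairs counted for the class include this pair.

If a further pair from the class is to be judged, the difference in the gas phase is kept as the estimate in the conductor-like model of acetonitrile, with 1.6 kcal/mol either way covering eight cases out of ten; the ranking is kept in 135 of 150 ranked pairs; single reaction energies are shifted at least twice as much, 4.5 kcal/mol against 0.7 kcal/mol in the median; whether the continuum model is right in itself, these counts do not say.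

This pair's own difference changes by 1.3 kcal/mol between the two settings, within the rule's 1.6 kcal/mol; in the gas phase no lower member can be named, while in the conductor-like model of acetonitrile the oxazol-2-yl member lies lower.

How often such an estimate holds was counted on some computed cases of the class; for further cases it may hold less often.

With the geometries unchanged, a better level, ωB97M-V/def2-TZVP, gives gas-phase reaction energies of +26.9 kcal/mol for the oxazol-2-yl member and +28.4 kcal/mol for the 2-fluorophenyl member.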